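Student: What do these two molecules become, and which bonds are new?

Tutor: Start with the groups on the reacting atoms in the drawing: `[CH2:3]=[O+:7][O-:8].CC(=O)O[CH:4]=[C:6](C)C>>CC(=O)O[C@@H:4]1[CH2:3][O:7][O:8][C:6]1(C)C`. As drawn, from left to right, this step is a 1,3-dipolar cycloaddition of a carbonyl oxide to an alkene. The first reactant, `[CH2:3]=[O+:7][O-:8]`, is the carbonyl oxide, a chain of three heavy atoms. Its C3 is a methylene end, double-bonded to O7, which carries the positive formal charge, and O7 is bonded to O8, which carries the negative one. The second reactant, `CC(=O)O[CH:4]=[C:6](C)C`, is the alkene. Its C4 bears one hydrogen and an acetoxy group, attached through the ester oxygen, while its C6 bears two methyl groups and no hydrogen. The product, `CC(=O)O[C@@H:4]1[CH2:3][O:7][O:8][C:6]1(C)C`, is a cyclic peroxide, a five-membered ring of C3, C4, C6, O7 and O8. Two bonds form: C3-C4 joins the methylene end to the acetoxy-bearing carbon, and O8-C6 joins the terminal oxygen to the dimethyl-bearing carbon. C3-O7 drops to a single bond, and C4-C6 drops to a single bond. The product carries no formal charges. C4 is a stereocentre in the product, and the drawing fixes its configuration.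

The energies are electronic, in the gas phase; only the level of the energy changes: the geometries are those of B3LYP-D3(BJ)/def2-SVP; each reaction energy is taken between the separate, relaxed molecules of the two sides. The reaction energy of this step is -69.1 kcal/mol at B3LYP-D3(BJ)/def2-SVP, -74.0 kcal/mol at ωB97M-V/def2-TZVP; the shift is -4.9 kcal/mol. Within the class, over 241 counted steps, the same change of level shifts the reaction energy by -4.2 kcal/mol in the median, by -5.1 kcal/mol to -3.0 kcal/mol in eight of ten; this step is among those counted and lies inside that span. As to a further step of the class, take 4.2 kcal/mol off the value at B3LYP-D3(BJ)/def2-SVP, and the result estimates its reaction energy at ωB97M-V/def2-TZVP; the margin is 1.2 kcal/mol, that span's farthest reach from its median; such a margin covers the move from one level to the other and says nothing of the error left at the second. Worked on this step, -69.1 kcal/mol less 4.2 kcal/mol makes -73.3 kcal/mol, where ωB97M-V/def2-TZVP gives -74.0 kcal/mol; 0.7 kcal/mol apart, inside the margin.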